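Notes to self on this cycloaddition, starting from the drawings. The diene `[CH2:1]=[CH:4][C:7](=[CH2:3])F` carries a fluorine on C7, an inner carbon, and its two ends C1 and C3 are plain methylene groups. The alkene partner `[CH2:5]=[C:2](Cl)C(=O)OC` has both a chlorine and a methyl ester group on C2, while C5 is an unsubstituted methylene end. In the product `COC(=O)[C@@:2]1(Cl)[CH2:5][CH2:1][CH:4]=[C:7](F)[CH2:3]1` a six-membered ring has closed. C1-C5 forms and C3-C2 forms. C4-C7 rises to a double bond. C1-C4 drops to a single bond, C7-C3 drops to a single bond, and C5-C2 drops to a single bond. The reacting atoms make a ring of six at the saddle point, and the path treated is the exo one, with the ester carbonyl group s-cis to the reacting C5-C2 double bond.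

Before any number, the view from the structures alone. The forecaster reasoned that the ester and the chlorine both pull electrons from the alkene, so that the two partners should suit each other reasonably in electron demand. It thought that the diene lacks a strong donor and that a fully substituted carbon has to be made at C2, and it expected these to keep the barrier from being small. For the reaction energy the forecaster argued that two pi bonds are traded for two sigma bonds, which should release a lot of energy. It expected the fluorinated ring alkene and the fully substituted centre to take a little of that back.

Convention for everything below: the level is ωB97M-V/def2-TZVP//B3LYP-D3(BJ)/def2-SVP in the gas phase and the energies are given in electronic energy, unless something else is named; a barrier is counted from the separated molecules. With that fixed, the saddle point stands at a barrier in electronic energy above the separated molecules at ωB97M-V/def2-TZVP//B3LYP-D3(BJ)/def2-SVP in the gas phase that comes to 19.1 kcal/mol. On the height: the blind forecast of 19.0 kcal/mol for the barrier in electronic energy above the separated molecules at ωB97M-V/def2-TZVP//B3LYP-D3(BJ)/def2-SVP in the gas phase was 0.1 kcal/mol too low, which counts as a hit. The blind forecast of -41.0 kcal/mol for the reaction energy in electronic energy between the separate, relaxed molecules of the two sides at ωB97M-V/def2-TZVP//B3LYP-D3(BJ)/def2-SVP in the gas phase was 8.1 kcal/mol too high.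

Now the kind of energy, one rung at a time. As the opening rung, going from electronic energy to electronic energy with zero-point energy at B3LYP-D3(BJ)/def2-SVP in the gas phase raises the barrier, counted from the separated molecules, by 1.4 kcal/mol. Next, going from electronic energy to enthalpy at B3LYP-D3(BJ)/def2-SVP in the gas phase moves the barrier, counted from the separated molecules, by 0.8 kcal/mol, which counts as about the same. The free-energy rung comes out as a barrier in free energy (harmonic, 1 atm) above the separated molecules at ωB97M-V/def2-TZVP//B3LYP-D3(BJ)/def2-SVP in the gas phase that comes to 33.7 kcal/mol. Reminder on the Grimme treatment: each vibration's entropy is placed between that of a harmonic oscillator and that of a free rotor, closer to the rotor the softer the vibration, while zero-point energy and enthalpy stay harmonic. Applied to this saddle point it yields a barrier in free energy (low modes after Grimme, 1 atm) above the separated molecules at ωB97M-V/def2-TZVP//B3LYP-D3(BJ)/def2-SVP in the gas phase that comes to 34.3 kcal/mol. Changing the standard state of the harmonic value leaves a barrier in free energy (harmonic, 1 M) above the separated molecules at ωB97M-V/def2-TZVP//B3LYP-D3(BJ)/def2-SVP in the gas phase that comes to 31.8 kcal/mol.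

Same geometries, other levels: the barrier in electronic energy above the separated molecules in the gas phase, always with the saddle point and the minima on both sides as optimised at B3LYP-D3(BJ)/def2-SVP, comes to 12.1 kcal/mol at B3LYP-D3(BJ)/def2-SVP, 21.9 kcal/mol at B3LYP/6-31G(d), 16.7 kcal/mol at ωB97X-D/def2-SVP, 20.0 kcal/mol at ωB97X-D/def2-TZVP and 19.1 kcal/mol at ωB97M-V/def2-TZVP. Solvent models go on top of the geometry's own level. For acetonitrile, going from the gas phase to the SMD (solvation model based on density) continuum model of acetonitrile at B3LYP-D3(BJ)/def2-SVP, in electronic energy, lowers the barrier, counted from the separated molecules, by 1.1 kcal/mol. For toluene, going from the gas phase to the SMD (solvation model based on density) continuum model of toluene at B3LYP-D3(BJ)/def2-SVP, in electronic energy, moves the barrier, counted from the separated molecules, by 0.5 kcal/mol, which counts as about the same.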